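In the reactant `CC(C)O[CH2:1][C:2][Cl:9]`, the two reacting carbons are neighbours, and each bears one substituent that is neither carbon nor hydrogen. C1 carries an isopropoxy group, attached through its oxygen, and two hydrogens, one of which is named H1. C2 carries the chlorine Cl9 and has C1 as its other neighbour; it is drawn with these two bonds and with no hydrogen. The oxygen links C1 to the central carbon of the isopropyl group, and that carbon carries two methyl groups. Neither reacting carbon carries any group beyond those named. The product `CC(C)O/[CH:1]=[CH:2]\[Cl:9]` holds the same atoms, with the isopropoxy group still on C1 and the chlorine still on C2. The step as drawn is `CC(C)O[CH2:1][C:2][Cl:9]>>CC(C)O/[CH:1]=[CH:2]\[Cl:9]`. The step drawn here, read from left to right, is a 1,2-shift of hydrogen in a singlet carbene. C2 is the carbene carbon of the reactant, and C1 is the carbon next to it. H1 is the atom that moves: H1-C1 breaks, and H1-C2 forms. These are the one bond that breaks and the one bond that forms, and they share the hydrogen H1. C1-C2 rises to a double bond. C1 goes from four neighbours to three: the oxygen, C2 and its remaining hydrogen. C2 goes from two neighbours to three: C1, Cl9 and H1. On the left of the arrow C1 is a saturated carbon and C2 a divalent one; on the right both belong to the double bond. Each carbon of that double bond carries one hydrogen and one other substituent, the oxygen of the isopropoxy group on C1 and the chlorine on C2. The product is drawn with the oxygen and Cl9 cis across the double bond. The isopropyl group, with its central carbon and two methyl groups, carries no label and keeps all its bonds as drawn, and the oxygen stays bonded to both of its carbons. Reactant and product differ in the place of H1 and in the bond between C1 and C2. How far a bond has come means the share that it has made of its change in Wiberg bond order between the path's two ends; energies are electronic, at B3LYP-D3(BJ)/def2-SVP, in the gas phase, counted from the minimum at the reactant end of the path. This step's barrier is 4.0 kcal/mol and its reaction energy -63.7 kcal/mol. The saddle point has H1-C2 at 1.48 Å (bond order 0.31) and H1-C1 at 1.24 Å (bond order 0.58). On the mean the two forming and breaking bonds have come 32% of their way at the saddle point; the 74 steps of its class computed alike show a median of 48%, eight of ten between 38% and 52%: this step lies under the lower end of that span. Up to a reaction energy of -53.6 kcal/mol, their median, these steps make up the more downhill half, with saddle points at a median of 44%; the other half at 51%: in this class the bonds have come less far at the saddle points of the more downhill steps; this step is of the more downhill half. Over 116 classes computed alike the classes' saddle points lie at a median of 27% in the most downhill third of the classes, by their median reaction energies (-107.7 kcal/mol to -31.9 kcal/mol), of 40% in the middle third and of 51% in the third at the uphill end (-6.0 kcal/mol to +37.8 kcal/mol); this step's class, at -53.6 kcal/mol, stands in the first third; for related steps textbooks know this direction, the more downhill the earlier the saddle point, as the Hammond postulate. Within 10 points of the median of this step's class: there lie eight of ten or more of its steps, and so much a next step of the class has to allow for; less far the more downhill that next step is.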